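What could the forecaster see, and what was hidden from it? It saw two drawn molecules, `[H]/[N:6]=[N:1]/[CH2:9][C:5](C)(C)C` and `[OH2:7]`, the product `C[C:5](C)(C)[N:1]([NH2:6])[CH2:9][OH:7]`, and the list of bonds that change. It saw no energy, no length and no bond order. For naming, partner A is `[OH2:7]`, which bears O7 and H7, and partner B is `[H]/[N:6]=[N:1]/[CH2:9][C:5](C)(C)C`, which bears N1, C5, N6 and C9. The drawing tells the rest of the bookkeeping: C5-C9 breaks and C5-N1 forms, which moves the tertiary carbon from the methylene carbon onto the neighbouring nitrogen. C9-O7 forms on the carbon that is left, O7-H7 breaks, and N6-H7 forms on the terminal nitrogen. The reacting atoms make a ring of six atoms at the saddle point.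

From that alone the forecaster reasoned that nothing much would pull the migration forward. It thought that the carbon-carbon bond would be costly to break, and that the receiving nitrogen would offer no great welcome to the incoming carbon. The forecaster argued that partner A should help by supporting C9 with its oxygen and handing its hydrogen to N6. It reasoned that this helper would be a weak nucleophile and a weak acid, so that its bonds should form late. A very large barrier was therefore expected. The forecaster pictured C5 roughly midway between C9 and N1, so that the breaking bond should be clearly stretched. It thought that the hydrogen transfer would trail the heavy-atom motion slightly, so that the new bond to nitrogen should still be long. On balance it expected a transition state of central position.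

What has to be known to test this? To begin with, where the migrating carbon stands. The bond being given up starts with C5-C9 at 1.55 Å at the reactant end of the path, and the optimised saddle point has C5-C9 at 2.26 Å at the transition state and C5-N1 at 2.26 Å. On that breaking bond, the forecast of 2.05 Å for C5-C9 came out 0.21 Å too short.

Next, where is the hydrogen? The saddle point shows O7-H7 at 1.39 Å and N6-H7 at 1.18 Å. The forecast of 1.35 Å for N6-H7 came out 0.17 Å too long.

Lengths alone do not say how far each bond has changed, and for that a convention is needed: by bond order is meant the Wiberg bond order in the IAO basis, by charge the IAO charge, at B3LYP-D3(BJ)/def2-SVP. For the migration, C5-C9 has covered 72% of the way to its product bond order at the transition state, while C5-N1 has covered 28% of the way to its product bond order. For the hydrogen, N6-H7 has covered 60% of the way to its product bond order, and O7-H7 has covered 60% of the way to its product bond order. The new bond to oxygen is the remaining one: C9-O7 has covered 40% of the way to its product bond order. Over the whole set, on average the several forming and breaking bonds stand at 52% of their change in bond order. As to the position of the saddle point, the blind forecast that the transition state would be central holds: the saddle point is central.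

How high, finally, is the climb? A convention comes before any energy: unless something else is named, an energy here is an electronic energy at ωB97M-V/def2-TZVP on geometries from B3LYP-D3(BJ)/def2-SVP in the gas phase, and a barrier is counted from the complex of the two partners. How is the cost of bending shared between the two molecules? In the calculation, the electronic distortion energy of partner A at B3LYP-D3(BJ)/def2-SVP in the gas phase, 46.0 kcal/mol, is smaller than that of partner B, 71.2 kcal/mol. Does the height depend on the method chosen? Here the barrier in electronic energy above the complex of the two partners in the gas phase, always with the saddle point and the minima on both sides as optimised at B3LYP-D3(BJ)/def2-SVP, comes to 85.9 kcal/mol at B3LYP-D3(BJ)/def2-SVP, 94.0 kcal/mol at M06-2X/def2-TZVP and 94.9 kcal/mol at ωB97M-V/def2-TZVP. Set against the last of these values, the blind forecast of 62.0 kcal/mol for the barrier in electronic energy above the complex of the two partners at ωB97M-V/def2-TZVP//B3LYP-D3(BJ)/def2-SVP in the gas phase came out 32.9 kcal/mol too low.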